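Let us put on the board what the forecaster could see, and what not. It had the drawn structures, the list of bonds that change, and the question; it had none of the calculation's numbers. The reactant is `C[N:6](N)/[N:1]=[C:8](/N)[C:9](=O)O`. The products are `C[N:6](N)[C:9](=O)O` and `N[C:8]#[N:1]`.

We read the drawing ourselves. N6 carries a methyl group and an amino group and is bonded to N1. N1 is doubly bonded to C8, which carries an amino group and the carboxyl carbon C9. In the products C9 sits on N6, and C8 and N1 belong to the second molecule. So N6-C9 forms, C9-C8 breaks and N6-N1 breaks. The reacting atoms N6, N1, C8 and C9 form a ring of four atoms at the transition state.

Now the forecaster's argument. The forecaster reasoned that a four-membered arrangement of this kind has poor orbital overlap and should therefore be costly. It thought that several features would ease the climb. The forecaster judged the nitrogen-nitrogen single bond to be weak. It reasoned that the lone pair on N6 could attack the carbonyl carbon, so that the acyl group could be handed over through its empty orbital. The forecaster argued that the amino group on C8 would support the growing cyano group, and that the amino group on N6 would make that nitrogen the better nucleophile. From this it expected a barrier under that of ordinary four-centre eliminations. For the geometry, the forecaster expected the weak N6-N1 bond to be strongly stretched. It expected C9-C8 to be stretched as well, because the forecaster pictured the carboxyl carbon bridging between C8 and N6. With both breaking bonds expected to be elongated but not gone, and no great change in energy expected, the forecaster concluded that the transition state would be central.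

The RGD1 data set reports no path followed from this saddle point at a DFT level; it assigned the saddle point to this reaction with a trained classifier. The saddle point and the energies are the set's: electronic energies at B3LYP-D3/TZVP in the gas phase, each side as the set optimised it, each molecule on its own. Ours, at B3LYP-D3(BJ)/def2-SVP on the set's geometries, are the bond orders (Wiberg, IAO basis) and the IAO charges.

We begin with the geometry of the ring. In the optimised saddle point we find C9-C8 measuring 1.79 Å at the transition state. For this carbon-carbon distance, the forecast of 1.85 Å for C9-C8 is 0.06 Å longer than the calculated value and counts as a hit. The nitrogen-nitrogen contact comes next, and the same structure has N6-N1 measuring 2.21 Å. The forecast of 1.95 Å for N6-N1 is 0.26 Å shorter than the calculated value. The new bond closes the ring, with N6-C9 measuring 1.58 Å.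

How far has each bond come in bond order? For the two breaking bonds, the bond order of C9-C8 at the transition state, 0.51, is larger than that of N6-N1, 0.33. As shares of the change between reactant and product: C9-C8 has made 43% of its change in bond order at the transition state, and N6-N1 has made 68% of its change in bond order. For the forming bond, N6-C9 has made 65% of its change in bond order. N6-C9 is further along than C9-C8 at the transition state. The fourth edge of the ring shows a bond order of 2.07 for C8-N1 at the transition state. Over the whole set, the three forming and breaking bonds have made 59% of their change in bond order on average. As to where the saddle point stands between the two sides, the blind forecast that the transition state would be central holds: this is a central transition state.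

That leaves the energies. The calculation gives a reaction energy of -17.9 kcal/mol. At this level, the separate products lie further downhill than the forecaster's guess of no great change in energy would put them. For the back reaction we write down a reverse barrier of 68.3 kcal/mol above the separate products. In the forward direction the data set has a 50.3 kcal/mol barrier above the reactant. On that height, the blind forecast of 60.0 kcal/mol for the barrier lies 9.7 kcal/mol over the calculated value.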